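`C=[C:4](N)[C:1]([OH:5])=[C:3](C)C`

Start with the bonds. C4-C3 forms. C1-C4 breaks. That is the core of the step, and I write it out whole: `C=[C:4](N)[C:1]([OH:5])=[C:3](C)C>>[H]/[O+:5]=[C-:1]/[C:3](C)(C)[C:4](=C)N`.

I read the reactant, `C=[C:4](N)[C:1]([OH:5])=[C:3](C)C`. C1 carries the hydroxyl oxygen O5. C1 is joined to C4, the carbon that bears the amino group and a terminal methylene. C1 is also double-bonded to C3, and C3 holds two methyl groups.

Now the product, `[H]/[O+:5]=[C-:1]/[C:3](C)(C)[C:4](=C)N`. C4 has left C1 and is attached to C3. C3 has four carbon neighbours: two methyls, C4 and C1. C1-C3 drops to a single bond. C1-O5 rises to a double bond. As drawn, O5 carries a positive formal charge and C1 a negative one. C1 keeps only two neighbours, O5 and C3.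

So the aminovinyl group moves from one carbon to the adjacent one. The atoms that handle the move are C1, C3 and C4. At the saddle point these three form a ring. O5 stays outside that ring, and the C1-O5 bond changes there, outside it.

The saddle point and the minima on both sides of it were optimised at B3LYP-D3(BJ)/def2-SVP. Every other level is a single point on those structures.

What do I want to know? How high is the barrier at the level of the geometries? What do the two other levels give for it? How far does each number stand from the first? And what does the product cost relative to the reactant?

An energy needs a convention. Here it is: the level is B3LYP-D3(BJ)/def2-SVP in the gas phase and the energies are given in electronic energy, unless something else is named; a barrier is counted from the minimum at the reactant end of the path.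

The barrier comes next. The calculation finds that, keeping the structures of the saddle point and of the minima on both sides as B3LYP-D3(BJ)/def2-SVP gave them, the barrier in electronic energy above the minimum at the reactant end of the path in the gas phase is 73.4 kcal/mol at B3LYP-D3(BJ)/def2-SVP, 74.1 kcal/mol at B3LYP/def2-SVP and 70.7 kcal/mol at ωB97M-V/def2-TZVP.

Now the reaction energy, in the same order of levels. The level of the geometries gives a 52.8 kcal/mol reaction energy in electronic energy between the minima at the two ends of the path at B3LYP-D3(BJ)/def2-SVP in the gas phase. Leaving the dispersion term out, I get a 54.0 kcal/mol reaction energy in electronic energy between the minima at the two ends of the path at B3LYP/def2-SVP//B3LYP-D3(BJ)/def2-SVP in the gas phase. The third level returns a 47.3 kcal/mol reaction energy in electronic energy between the minima at the two ends of the path at ωB97M-V/def2-TZVP//B3LYP-D3(BJ)/def2-SVP in the gas phase.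

Then the shifts of the barrier. For the dispersion term, at B3LYP-D3(BJ)/def2-SVP, in electronic energy, the D3(BJ) dispersion term moves the barrier, counted from the minimum at the reactant end of the path, by 0.6 kcal/mol, which counts as about the same. For the remaining level, set against B3LYP-D3(BJ)/def2-SVP, ωB97M-V/def2-TZVP//B3LYP-D3(BJ)/def2-SVP lowers the barrier, counted from the minimum at the reactant end of the path, by 2.8 kcal/mol, both in electronic energy in the gas phase.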